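`[C@@:3]1([C@H:9]([CH2:2][CH2:4][N:7]([c:11]2[c:1](cc3c(c(cn(c3c2OC)C2CC2)C(=O)O)=O)F)[CH2:10]1)[NH:6]C1CC1)([CH3:8])[CH2:5]C`

The part that moves is the ring C3-C10-N7-C4-C2-C9, a saturated nitrogen ring hanging off a fused aromatic core. Here is the whole molecule: `[C@@:3]1([C@H:9]([CH2:2][CH2:4][N:7]([c:11]2[c:1](cc3c(c(cn(c3c2OC)C2CC2)C(=O)O)=O)F)[CH2:10]1)[NH:6]C1CC1)([CH3:8])[CH2:5]C`. Start with what sits on the ring. N7 is the ring nitrogen, and its third bond runs out to C11 on the aromatic core. C11 has a methoxy-bearing carbon on its flank and C1, which holds fluorine, on its other flank. Further out, the core carries a ring ketone, a carboxylic acid and a cyclopropyl group on its own nitrogen, but these stay well away from the moving atoms. C3 is a quaternary carbon, joined to C10 and C9 in the ring and holding an ethyl group through C5 and a methyl group, C8. Next door, C9 holds N6, an amino nitrogen with a cyclopropyl group on it. C4 and C2 are plain methylene carbons, and C10 is the methylene between C3 and N7.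

No bond forms or breaks: this is a piperidine ring moving out of its chair.

The drawing gives connectivity and stereocentres, and the shapes have to come from the calculation.

OrbMol v2 (a neural network potential) provided geometries and energies.

Which way do the groups on C3 and C9 point at the start? C5 on C3 is equatorial, C8 on C3 is axial and N6 on C9 is axial in the starting chair. Does that make this the better chair? A chair with an axial group need not be the lower of the ring's two chairs.

Where does the ring go? The ring starts as a chair and finishes as a twist-boat. Does the aromatic core stay put relative to the ring? A turn about N7-C11 comes with the motion, and the twist about N7-C11 (zero when flat) measures about 90° at the top of the barrier. Does N7 stay spread out or fold into a pyramid? The angle sum at N7 reads 355° at the top of the barrier, against about 360° in the chair and about 340° in the twist-boat. When does the ring's deep pucker arrive, early or late? The ring's puckering amplitude reads 0.57 Å at the top of the barrier, against 0.55 Å in the chair and 0.77 Å in the twist-boat.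

The potential imitates ωB97M-V/def2-TZVPD.

Now the energy ledger for this path.

The scale is gas-phase electronic energy, from the starting minimum.

The ring makes a climb of 7.4 kcal/mol to the saddle point.

One initial conformer lies behind the barrier.

The end lies 3.8 kcal/mol above the start. From the twist-boat, the ledger gives 3.6 kcal/mol for the reverse step.

Other ways out of this chair, and the other chair, were not computed.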